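Which bonds have to be made and which have to be broken in `Br[C:7]#[N+:4][O-:8].CC[C:5]#[C:9]C(=O)OC>>CC[c:5]1[c:7](Br)[n:4][o:8][c:9]1C(=O)OC`? Two bonds have to be made, C7-C5 and O8-C9, and the triple bonds C7-N4 and C5-C9 each have to give way to a bond of a ring. The step drawn here, read from left to right, is a 1,3-dipolar cycloaddition of a nitrile oxide to an alkyne.

What are the two molecules? Read along the nitrile oxide `[O-:8][N+:4]#[C:7]Br` and you meet bromine, C7, N4 and O8. C7 carries the bromine and is joined to N4 by a triple bond. N4 bears the formal positive charge, and O8, bonded to N4 alone, bears the formal negative charge. You can take C7 and O8 as the two ends of the reacting chain, with N4 between them.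

The alkyne `CC[C:5]#[C:9]C(=O)OC` has its triple bond between C5 and C9. What sits on those two carbons? C5 bears an ethyl group and C9 a methyl ester group, attached through the carbonyl carbon of the ester. Neither alkyne carbon bears a hydrogen.

Which end meets which? C7, the carbon with the bromine, bonds to C5, the carbon with the ethyl group. O8 bonds to C9, the carbon with the ester group. Does any bond break outright? None does: as drawn, N4 stays bonded to O8, C7 to N4 and C5 to C9. At the saddle point the reacting atoms C7, N4, O8, C9 and C5 form a ring of five atoms.

The product `CC[c:5]1[c:7](Br)[n:4][o:8][c:9]1C(=O)OC`, uncharged as drawn, holds a new five-membered ring, closed by C7-C5 and O8-C9, with the ethyl group on C5, the bromine on C7 and the ester group on C9.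

Electronic energies in the gas phase, barriers from the separated molecules; both levels on geometries from B3LYP-D3(BJ)/def2-SVP. Between M06-2X/def2-TZVP and ωB97M-V/def2-TZVP this step's barrier moves by -3.2 kcal/mol: from 15.4 kcal/mol to 12.2 kcal/mol. Its class, 107 steps computed alike, has a median of -2.9 kcal/mol for that change, with eight of ten from -3.8 kcal/mol to -1.5 kcal/mol: this step lies inside that span. The barrier at M06-2X/def2-TZVP with the class's median added came within 1.4 kcal/mol of the barrier at ωB97M-V/def2-TZVP in eight of ten or more of these steps: allow for as much on a next step of the class. On this step itself 15.4 kcal/mol with the median added gives 12.5 kcal/mol, 0.3 kcal/mol from the 12.2 kcal/mol at ωB97M-V/def2-TZVP: within that allowance.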